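`[BH3-:9][NH3+:6].C1COC([C:4](C2CC2)=[O:5])O1`

What happens to the barrier when ammonia borane hands two hydrogens to a cyclopropyl ketone and the group on C4 is changed from 1,3-dioxolan-2-yl to acetoxymethyl?

Let us start with the reaction as drawn for the first member: `[BH3-:9][NH3+:6].C1COC([C:4](C2CC2)=[O:5])O1>>[BH2:9][NH2:6].C1COC([C@@H:4](C2CC2)[OH:5])O1`. The carbonyl carbon C4 carries a cyclopropyl ring and a 1,3-dioxolan-2-yl group, whose attached ring carbon is bonded to two oxygens. The other ketone is `CC(=O)OC[C:4](=[O:5])C1CC1`. Its C4 keeps the cyclopropyl ring and carries an acetoxymethyl group, a methylene carbon bonded to one ester oxygen. The partner `[BH3-:9][NH3+:6]` is the same in both reactions, with H9 on B9 and H6 on N6. H9 goes from B9 to C4, and H6 goes from N6 to O5. So H9-C4 and H6-O5 form, while B9-H9 and H6-N6 break. The group that varies sits directly on C4, an atom that gains a bond.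

What might one expect from these drawings alone? Before any calculation, the forecaster reasoned that the barrier would hang mainly on how electrophilic C4 would be. The forecaster argued that two oxygens on the neighbouring carbon should pull harder on C4 than the single oxygen of the methylene. The forecaster expected a more electron-poor carbonyl carbon to accept the hydride more readily. The forecaster concluded that the 1,3-dioxolan-2-yl member should have the lower barrier, and it guessed a size for the gap.

Barriers are counted from the separated molecules; unless something else is named they are given in electronic energy, in the gas phase, at ωB97M-V/def2-TZVP//B3LYP-D3(BJ)/def2-SVP. The blind forecast that the 1,3-dioxolan-2-yl member would have the lower barrier holds: the barrier in electronic energy above the separated molecules at ωB97M-V/def2-TZVP//B3LYP-D3(BJ)/def2-SVP in the gas phase for the 1,3-dioxolan-2-yl member, 3.2 kcal/mol, is lower than that for the acetoxymethyl member, 6.7 kcal/mol. On the size of the difference, the blind forecast of 1.5 kcal/mol for the gap by which the 1,3-dioxolan-2-yl member would lie below the other, both barriers taken in electronic energy above the separated molecules at ωB97M-V/def2-TZVP//B3LYP-D3(BJ)/def2-SVP in the gas phase, came out 2.0 kcal/mol too small, which counts as a hit. Going from the 1,3-dioxolan-2-yl member to the acetoxymethyl member, the barrier in electronic energy above the separated molecules at ωB97M-V/def2-TZVP//B3LYP-D3(BJ)/def2-SVP in the gas phase of the acetoxymethyl member lies 3.5 kcal/mol above that of the 1,3-dioxolan-2-yl member.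

Now let us look inside the two transition states. Charges are IAO charges and bond orders are Wiberg bond orders in the IAO basis, at B3LYP-D3(BJ)/def2-SVP. The varied group stands on C4. The bond to ask about now is H9-C4, and here the share of its change in bond order that H9-C4 has made at the transition state of the acetoxymethyl member, 51%, is larger than that at the transition state of the 1,3-dioxolan-2-yl member, 45%. H9 also has a bond to leave, B9-H9, and the share of its change in bond order that B9-H9 has made at the transition state of the acetoxymethyl member, 54%, is larger than that at the transition state of the 1,3-dioxolan-2-yl member, 48%. Each transition state also lets us set these two bonds against each other. B9-H9 and H9-C4 are about equally far along at the transition state of the 1,3-dioxolan-2-yl member, and at the transition state of the acetoxymethyl member, B9-H9 and H9-C4 are about equally far along. Boron is the atom that H9 leaves, and the charge on B9 at the transition state of the 1,3-dioxolan-2-yl member, -0.15 e, is more negative than that at the transition state of the acetoxymethyl member, -0.12 e.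

Then comes the other hydrogen, H6, on its way from N6 to O5. H6-O5 and H6-N6 are about equally far along at the transition state of the 1,3-dioxolan-2-yl member, and H6-O5 and H6-N6 are about equally far along at the transition state of the acetoxymethyl member. Setting the two hydrogens against each other, at the transition state of the acetoxymethyl member, B9-H9 is further along than H6-O5, and at the transition state of the acetoxymethyl member, B9-H9 is further along than H6-N6. At the transition state of the acetoxymethyl member, H6-N6 is less advanced than H9-C4. For the remaining reacting atoms and bonds, the two members are about the same in the share of its change in bond order that H6-O5 has made, the share of its change in bond order that H6-N6 has made, the charge on H6, the charge on N6, the charge on H9, the charge on C4 and the charge on O5, all at the transition state.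

Along the path, the transition state is central in both members. As for where the step ends, the reaction energy in electronic energy between the separate, relaxed molecules of the two sides at ωB97M-V/def2-TZVP//B3LYP-D3(BJ)/def2-SVP in the gas phase for the acetoxymethyl member, -20.0 kcal/mol, is higher than that for the 1,3-dioxolan-2-yl member, -22.8 kcal/mol. One comparison of barriers remains, and here the barrier in electronic energy above the separated molecules at B3LYP-D3(BJ)/def2-SVP in the gas phase for the 1,3-dioxolan-2-yl member, -3.6 kcal/mol, is lower than that for the acetoxymethyl member, 0.0 kcal/mol.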